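Here is our case for today: `CO[B:6](OC)[CH2:9]/[CH:5]=[CH:8]/c1ccc(Br)cc1>>CO[B:6](OC)[C@H:8](c1ccc(Br)cc1)[CH:5]=[CH2:9]`.

What would you fix on if you had only these two structures, as the forecaster did? The forecaster thought of the boron atom B6 and of its empty p orbital. It reasoned that this orbital would accept electron density from the alkene and that the step would rely on that acceptance.

As drawn, from left to right, this step is a 1,3-borotropic shift of an allylboron compound.

Read the drawing with me before we go on. On the left, B6 carries two methoxy groups and is bonded to C9, the methylene end of a three-carbon chain. C5 and C8 share the double bond of that chain, and C8 carries the bromophenyl ring. On the right, B6 still has both methoxy groups, but it is bonded to C8, and the double bond lies between C9 and C5. The B6-C8 bond forms and the B6-C9 bond breaks. C9-C5 rises to a double bond and C5-C8 drops to a single bond.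

How high should the barrier be? The forecaster argued that the methoxy lone pairs would feed the boron p orbital. It reasoned that this would blunt the Lewis acidity of boron and push the barrier up. It expected the benzylic position of C8 to help with a partial positive charge on the allyl fragment, and that help should keep the barrier from going higher still.

And where should the saddle point lie? The forecaster reasoned that the alkene would lose its conjugation with the ring on going to the terminal vinyl group of the right-hand side. It concluded that the step would cost energy and that this cost would pull the transition state toward the product side. It expected a late transition state. It expected the forming B6-C8 bond to be fairly short by then and the breaking B6-C9 bond to be somewhat more stretched.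

Now turn to the calculation. What joins the two ends? The path runs in one stage. The saddle point has a single imaginary frequency of 472i cm-1. Of the stretching of the two forming and breaking bonds in the imaginary mode, B6-C8 makes up 47%.

Take the energies now, and you need their ground rules: the level is ωB97M-V/def2-TZVP//B3LYP-D3(BJ)/def2-SVP in the gas phase and the energies are given in electronic energy, unless something else is named; a barrier is counted from the reactant at its lowest located minimum. Set the two sides of the drawing against each other and you get a 3.6 kcal/mol reaction energy in electronic energy between the separate, relaxed molecules of the two sides at ωB97M-V/def2-TZVP//B3LYP-D3(BJ)/def2-SVP in the gas phase. So how high is the climb? The barrier in electronic energy above the reactant at its lowest located minimum in the gas phase, always with the saddle point and the minima on both sides as optimised at B3LYP-D3(BJ)/def2-SVP, comes to 43.6 kcal/mol at B3LYP-D3(BJ)/def2-SVP, 47.4 kcal/mol at B3LYP/6-31G(d), 39.9 kcal/mol at M06-2X/6-31G(d), 39.2 kcal/mol at PBE0-D3(BJ)/def2-SVP and 42.0 kcal/mol at ωB97M-V/def2-TZVP. The blind forecast of 29.0 kcal/mol for the barrier in electronic energy above the reactant at its lowest located minimum at ωB97M-V/def2-TZVP//B3LYP-D3(BJ)/def2-SVP in the gas phase came out 13.0 kcal/mol too low.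

Now for the geometry of the saddle point. What about the bond that forms? The path closes with B6-C8 measuring 1.60 Å at the product end of the path, and the saddle point has B6-C8 measuring 1.89 Å at the transition state. The forecast of 1.95 Å for B6-C8 came out 0.06 Å too long, which counts as a hit. And the bond that breaks? The path opens with B6-C9 measuring 1.59 Å at the reactant end of the path, and the saddle point has B6-C9 measuring 1.99 Å at the transition state. The forecast of 2.08 Å for B6-C9 came out 0.09 Å too long, which counts as a hit. B6-C9 at the transition state, 1.99 Å, is longer than B6-C8, 1.89 Å.

Bond orders give you a second view of the same point; the charges are IAO charges and the bond orders are of Wiberg's kind, in the IAO basis, at B3LYP-D3(BJ)/def2-SVP. The saddle point shows B6-C8 with a bond order of 0.47 at the transition state and B6-C9 with a bond order of 0.41. The three carbons of the chain carry C9-C5 with a bond order of 1.35 and C5-C8 with a bond order of 1.21. B6-C8 stands at 51% of its change in bond order, and B6-C9 stands at 56% of its change in bond order. Where does that leave the saddle point on the path? The two forming and breaking bonds have made 54% of their change in bond order on average. The blind forecast that the transition state would be late does not hold: this is a central transition state.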